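Begin at the reactant end of the path, before any bond has started to change. The whole step, with labels on the reacting atoms, is drawn as `COC(=O)c1ccc([C@@H:8]2[CH:5]=[CH:3][CH2:9][S:1]2(=O)=O)cc1>>COC(=O)c1ccc(/[CH:8]=[CH:5]\[CH:3]=[CH2:9])cc1.O=[S:1]=O`. As drawn, from left to right, this step is a cheletropic loss of sulfur dioxide from a 3-sulfolene to a diene.

What do you have in front of you at this end? One molecule, `COC(=O)c1ccc([C@@H:8]2[CH:5]=[CH:3][CH2:9][S:1]2(=O)=O)cc1`, built around a five-membered ring. Walk round that ring with me: S1, then C8, then C5, then C3, then C9, and back to S1. Sulfur is the one heteroatom in the ring, and it bears two oxygens, each drawn with a double bond. C5 and C3 share the ring's one carbon-carbon double bond, and each of them carries one hydrogen.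

What sits on the reacting atoms? C9 is a plain methylene group: two hydrogens and its two ring bonds. C8 is a different matter. It carries one hydrogen and a benzene ring, and it is a stereocentre, drawn with one definite configuration. That benzene ring has a methyl ester group in the para position to C8. So the two carbons bonded to S1 are unlike as drawn: one bears an aryl group, the other bears hydrogens alone. Their neighbours in the ring, C5 and C3, bear hydrogen and nothing else.

Now look across the arrow. Which bonds have to go? Sulfur leaves the carbon skeleton altogether: C8-S1 breaks and C9-S1 breaks. And what happens among the four carbons? They stay joined in the same order, C8, C5, C3, C9, and what changes is the order of their bonds: C8-C5 rises to a double bond, C3-C9 rises to a double bond, and C5-C3 drops to a single bond. The five-membered ring is gone.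

What do you have at the product end? Two molecules. S1 departs with its two oxygens as sulfur dioxide, `O=S=O`. The carbons remain as the open-chain diene `[CH2:9]=[CH:3]/[CH:5]=[CH:8]\c1ccc(C(=O)OC)cc1`, with C9 as its methylene end and C8 as a doubly bonded carbon that keeps its hydrogen and its aryl group. The benzene ring and the ester group are drawn the same on both sides of the arrow.

How far along the path do these changes stand at the saddle point, and where does this step stand among its class?

Energies are electronic, at B3LYP-D3(BJ)/def2-SVP in the gas phase, counted from the minimum at the reactant end of the path; how far a bond has come means the share made of its change in Wiberg bond order between the path's two ends. The step has a barrier of 18.5 kcal/mol and a reaction energy of +0.9 kcal/mol. At the saddle point C8-S1 measures 2.47 Å (bond order 0.26) and C9-S1 measures 2.24 Å (bond order 0.39). On the mean the two breaking bonds have come 57% of their way at the saddle point; the 408 steps of its class computed alike show a median of 54%, eight of ten between 50% and 58%: this step lies at the upper edge of that span, within a point of its end. Cut in two at their median reaction energy, +1.1 kcal/mol, these steps stand so: the half with the lower reaction energies has its saddle points at a median of 54%, the other half at 55%: within a point of each other: in this class the two halves do not part; this step is of the half with the lower reaction energies. From class to class: of the 87 classes computed alike, the third whose median reaction energies are the most downhill (-107.9 kcal/mol to -31.5 kcal/mol) has its classes' saddle points at a median of 27%, the middle third 39%, the third at the uphill end (-9.5 kcal/mol to +39.7 kcal/mol) 51%; this step's class, at +1.1 kcal/mol, is of the last third; for related steps textbooks know this direction, the more downhill the earlier the saddle point, as the Hammond postulate. A next step of this step's class has 4 points to allow for around the class's median: eight of ten or more of its steps keep within that. With the geometries unchanged, a better level, ωB97M-V/def2-TZVP, gives this step a barrier of 33.8 kcal/mol. For steps of this kind ωB97M-V/def2-TZVP puts the reaction energy about 13 kcal/mol higher than B3LYP-D3(BJ)/def2-SVP does, which would make it about +14 kcal/mol for this step. At ωB97M-V/def2-TZVP the median reaction energy for this step's class would be about +14 kcal/mol in place of +1.1 kcal/mol.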